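Look at the groups on the reacting atoms in the drawing: `N#CC[N:5]=[N+:2]=[N-:1].CC[C:3]#[C:8]C(=O)OC>>CC[c:3]1[n:5](CC#N)[n:2][n:1][c:8]1C(=O)OC`.

As drawn, from left to right, this step is a 1,3-dipolar cycloaddition of an azide to an alkyne.

On the left stand two molecules. The azide `N#CC[N:5]=[N+:2]=[N-:1]` is a chain of three nitrogens, N5, N2 and N1, drawn with two double bonds, a formal plus charge on N2 and a formal minus charge on N1. N5 carries a methylene group, and that methylene carries a cyano group. The alkyne `CC[C:3]#[C:8]C(=O)OC` has its triple bond between C3 and C8. C3 carries an ethyl group, and C8 carries a methyl ester group, attached through the carbonyl carbon.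

On the right stands one molecule, `CC[c:3]1[c:8](C(=O)OC)[n:1][n:2][n:5]1CC#N`, which holds every atom of both starting molecules. Two bonds are new: N5-C3 forms, joining the nitrogen that carries the methylene group to the carbon that carries the ethyl group, and N1-C8 forms, joining the end nitrogen to the carbon that carries the ester group. Those two bonds close a ring of five atoms, three nitrogens and two carbons, and the formal charges are gone from the drawing. N5-N2, N2-N1 and C3-C8 are ring bonds in the product; on the left they are the multiple bonds of the azide and the alkyne.

Both levels are run on one set of geometries, from B3LYP-D3(BJ)/def2-SVP; electronic energies in the gas phase are used throughout; by reaction energy is meant the difference between the separate, relaxed molecules of the two sides.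

This step's reaction energy is -70.2 kcal/mol at B3LYP/def2-SVP and -78.8 kcal/mol at B3LYP-D3(BJ)/def2-SVP: the reaction energy shifts by -8.6 kcal/mol.

Among the 427 steps counted for this class, the shift has its median at -6.7 kcal/mol; -8.2 kcal/mol to -5.3 kcal/mol holds eight of ten; among those counted, this step lies under that span.

Given a further step of the class, its reaction energy at B3LYP/def2-SVP less 6.7 kcal/mol stands for the one at B3LYP-D3(BJ)/def2-SVP, give or take 1.5 kcal/mol (how far that span reaches from its median); it is the shift's spread that the margin measures: how near either level comes to the true value is another matter.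

Applied to this step, the rule turns -70.2 kcal/mol into -76.9 kcal/mol (less 6.7 kcal/mol), against -78.8 kcal/mol at B3LYP-D3(BJ)/def2-SVP, 1.9 kcal/mol away, outside the margin.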